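`N#CC[C:2]#[N+:7][S-:1].C1CC[C:3](=[O:6])C1>>N#CC[C:2]1=[N:7][S:1][C:3]2(CCCC2)[O:6]1`

`C[C:2]#[N+:7][S-:1].C1CC[C:3](=[O:6])C1>>C[C:2]1=[N:7][S:1][C:3]2(CCCC2)[O:6]1`

The two reactions drawn here belong to one class: read from left to right, each is a 1,3-dipolar cycloaddition of a nitrile sulfide to a carbonyl group.

Both reactions use the same ketone, cyclopentanone, whose carbonyl carbon C3 and oxygen O6 are its reacting atoms, and both use the same three-atom chain in the nitrile sulfide: S1, bearing a formal negative charge, is bonded to N7, bearing a formal positive charge, and N7 is joined by a triple bond to C2. In the cyanomethyl member and in the methyl member alike, two bonds form, C2-O6 and S1-C3: the carbon end of the chain bonds to the carbonyl oxygen, and the sulfur end bonds to the carbonyl carbon. In the same step C2-N7 drops to a double bond and O6-C3 drops to a single bond. The one group that is changed stands on C2, an atom that gains a bond: the cyanomethyl member has a methylene carbon there that carries a cyano group, and the methyl member has a methyl group. Each product is a spiro compound in which two five-membered rings share one carbon. That carbon is C3, which carries both O6 and S1 of the new ring. The drawn products bear no formal charges.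

The barriers are given in electronic energy, in the gas phase; both levels use one set of geometries, optimised at B3LYP-D3(BJ)/def2-SVP; a gap is called only where it is larger than 1.0 kcal/mol; either member's barrier starts from the separated molecules.

The cyanomethyl member's barrier stands at 7.0 kcal/mol and the methyl member's at 9.4 kcal/mol at M06-2X/def2-TZVP; between the two lies a gap of 2.4 kcal/mol, the cyanomethyl member being the lower.

At ωB97M-V/def2-TZVP the barrier is 4.6 kcal/mol for the cyanomethyl member and 7.2 kcal/mol for the methyl member; the gap is 2.6 kcal/mol, and the lower barrier is the cyanomethyl member's.

Between M06-2X/def2-TZVP and ωB97M-V/def2-TZVP the two barriers move by -2.4 kcal/mol (the cyanomethyl member) and -2.2 kcal/mol (the methyl member); with its sign, as the methyl member's barrier less the cyanomethyl member's, the gap reads +2.4 kcal/mol and then +2.6 kcal/mol: a move of 0.2 kcal/mol.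

Taking the counted pairs of the class together, 31 pairs of 31 reactions, 1.9 kcal/mol is the median size of a barrier's move and 0.4 kcal/mol that of a gap's; eight of ten gaps move by 0.6 kcal/mol or less; where the gap is called at M06-2X/def2-TZVP, in 25 pairs, the order holds at ωB97M-V/def2-TZVP in 25, turns in none and is too close to call in none; this pair is one of those counted.

Where a further pair of the class comes in, the gap at M06-2X/def2-TZVP carries over to ωB97M-V/def2-TZVP as it is, within 0.6 kcal/mol in eight cases of ten; a single barrier is another matter: its median move, 1.9 kcal/mol, is at least twice the gap's, 0.4 kcal/mol; these numbers are on the change of level alone, not on how true either level is.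

With 0.2 kcal/mol, the move of this pair's gap lies within the allowance of 0.6 kcal/mol; the cyanomethyl member has the lower barrier at M06-2X/def2-TZVP and at ωB97M-V/def2-TZVP alike: the order holds.

How often such an estimate holds was counted on some computed cases of the class; for further cases it may hold less often.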